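`[Pd+:2](<-[P:6](C)(C)C)(<-[OH:3][B-:5]1([c:4]2ccc(cc2)F)OCCO1)[c:1]1c(N(C(N2CCC(CC2)c2ccccc2)=O)[C@H]2CNCCC2)nccc1`

The bond Pd2-C4 forms and the bond C4-B5 breaks in this step: `[Pd+:2](<-[P:6](C)(C)C)(<-[OH:3][B-:5]1([c:4]2ccc(cc2)F)OCCO1)[c:1]1c(N(C(N2CCC(CC2)c2ccccc2)=O)[C@H]2CNCCC2)nccc1>>[Pd:2](<-[P:6](C)(C)C)([c:4]1ccc(F)cc1)(<-[OH:3][B:5]1OCCO1)[c:1]1cccnc1N(C(=O)N1CCC(CC1)c1ccccc1)[C@@H]1CCCNC1`. In kind, the step is a transmetalation from a bound boronate. Pd2 holds the pyridine ring through C1 and the hydroxyl oxygen O3, which also sits on B5. Pd2 carries trimethylphosphine through P6. The origin of the energies and geometries is OrbMol v2, a neural network potential. Beside C1, the pyridine ring bears a urea nitrogen, and this nitrogen links a stereocentre in a piperidine ring with a free ring nitrogen. Through the carbonyl, the urea reaches a second piperidine ring, which carries a phenyl group. B5 sits in a ring with an ethanediol unit and carries the fluorophenyl ring through C4, the group that moves. C4 leaves B5 for Pd2. At the start C4 is bound to B5 and already reaches the fourth site on Pd2. In the end form, Pd2 holds both aryl carbons, C1 and C4, while O3 stays between Pd2 and a neutral B5. The potential aims to copy ωB97M-V with def2-TZVPD. How far has C4 travelled at the saddle point, and which atoms stand opposite each other around Pd2? Around Pd2, C4 faces P6 and O3 faces C1 in the transition state. At the transition state Pd2-C4 stands at 2.14 Å; it is 2.43 Å in the first minimum and 2.03 Å in the second minimum. C4-B5 goes from 1.64 Å in the first minimum to 2.06 Å in the transition structure. The angle Pd2-C4-B5 is 83° in the first minimum and 76° at the saddle. In the first minimum Pd2-O3 is 2.13 Å, at the saddle point 2.16 Å. What happens to the phosphine and to the axis through Pd2? Pd2-P6 passes from 2.22 Å in the first minimum to 2.29 Å in the transition state and to 2.38 Å in the second minimum. The angle C1-Pd2-O3 is 171° in the first minimum, 166° at the saddle point and 168° in the second minimum. What does the passage cost? Counting starts at the starting minimum, in gas-phase electronic energy, except where stated. The path crosses a saddle point 12.2 kcal/mol above the start in electronic energy and has a barrier of 11.4 kcal/mol in free energy at 298 K, Grimme's treatment of low modes. One initial conformer underlies the barrier. Counted from the start, the final form is 4.5 kcal/mol lower in electronic energy. In free energy at 298 K, end minus start is -4.3 kcal/mol. The same saddle point stands at 16.7 kcal/mol in electronic energy for the reverse step. Only this step of the coupling was computed, starting from the bound boronate.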